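Which bonds have to be made, and which broken, in `C[N-:1][N+:6]#[C:4]C(F)(F)F.COC(=O)C[C:8]#[C:9]C>>COC(=O)C[c:8]1[n:1](C)[n:6][c:4](C(F)(F)F)[c:9]1C`?

The step drawn here, read from left to right, is a 1,3-dipolar cycloaddition of a nitrile imine to an alkyne.

Two bonds are new on the product side. C4-C9 forms between the carbon of the nitrile imine and one carbon of the alkyne, and N1-C8 forms between the terminal nitrogen of the nitrile imine and the other carbon of the alkyne. The drawing shows no atom leaving its partner, and no bond is lost outright.

What becomes of the triple bonds? C4-N6 is drawn as a triple bond in the nitrile imine, and C9-C8 is the triple bond of the alkyne. With the product ring written in localised bonds, C4-N6 drops to a double bond, and C9-C8 drops to a double bond as well.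

What does each molecule bring to the reacting atoms? In the nitrile imine, N1 bears a methyl group and the formal negative charge, N6 bears the formal positive charge, and C4 bears a trifluoromethyl group. The alkyne has no hydrogen on either triple-bonded carbon: C8 bears a methylene group that leads to a methyl ester, and C9 bears a methyl group.

Which end of the alkyne meets which end of the nitrile imine? As drawn, the ester-bearing end meets N1 and the methyl-bearing end meets C4.

What is the product? It is one neutral molecule with no formal charges, built on a five-membered ring of three carbons and two nitrogens. The ring runs N1, N6, C4, C9, C8 and back to N1, and N6 alone carries no group outside it.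

Each reaction energy is taken between the separate, relaxed molecules of the two sides; both levels are run on one set of geometries, from B3LYP-D3(BJ)/def2-SVP; the energies are electronic, in the gas phase.

From B3LYP/def2-SVP to B3LYP-D3(BJ)/def2-SVP this step's reaction energy goes from -107.9 kcal/mol to -117.2 kcal/mol, a shift of -9.3 kcal/mol.

Within the class, over 384 counted steps, the shift has a median of -7.7 kcal/mol, eight of ten from -9.7 kcal/mol to -5.3 kcal/mol; this step is among those counted and lies inside that span.

With a further step of this class in hand, take 7.7 kcal/mol off the value at B3LYP/def2-SVP, and the result estimates that step's reaction energy at B3LYP-D3(BJ)/def2-SVP, with a margin of 2.4 kcal/mol, that span's farthest reach from its median; the margin is on the shift between the two levels alone, not on how accurate either level is.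

For this step the rule yields -107.9 kcal/mol less 7.7 kcal/mol, that is -115.6 kcal/mol, against -117.2 kcal/mol at B3LYP-D3(BJ)/def2-SVP; the two values lie 1.6 kcal/mol apart, inside the margin.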